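Question: for the ring opening of `O=[C:7]1[CH2:1][CH:9]=[CH:2][NH:3]1` to `[H]/N=C/C=C\C=O`, how does the computed barrier differ from one level of theory to another when all geometries are kept as optimised at a single level?

At the saddle point the reacting atoms form a ring of six atoms: H1, C1, C9, C2, N3 and C7. The labelled reaction is `O=[C:7]1[NH:3][CH:2]=[CH:9][CH2:1]1>>[H]/[N:3]=[CH:2]/[CH:9]=[CH:1]\[CH:7]=O`. In the reactant, C7 is the carbonyl carbon of a five-membered lactam; it is bonded to N3 on one side and to C1 on the other, and C1 carries H1. Reading the two drawn structures against each other gives the changes. C1-H1 breaks and C7-H1 forms, so the hydrogen passes from the methylene carbon to the neighbouring carbonyl carbon, which becomes an aldehyde carbon. C7-N3 breaks, and this opens the lactam to a chain. Along the chain, C1-C9 rises to a double bond, C9-C2 drops to a single bond, and C2-N3 rises to a double bond, which leaves N3 as an imine nitrogen.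

The saddle point and the minima on both sides of it were optimised at B3LYP-D3(BJ)/def2-SVP in the gas phase; each other level is a single point on those geometries. Two questions are open. By how much does each of the other levels move the barrier? And how high is the barrier at each of them?

The convention comes before any energy: barriers are counted from the minimum at the reactant end of the path; unless something else is named they are given in electronic energy, in the gas phase, at B3LYP-D3(BJ)/def2-SVP.

The shifts are taken level by level, beginning with the one whose name stands closest to that of the geometry's own. Set against B3LYP-D3(BJ)/def2-SVP, B3LYP/def2-SVP//B3LYP-D3(BJ)/def2-SVP moves the barrier, counted from the minimum at the reactant end of the path, by 0.0 kcal/mol, which counts as about the same, both in electronic energy in the gas phase. Next in the order of names, set against B3LYP-D3(BJ)/def2-SVP, M06-2X/def2-TZVP//B3LYP-D3(BJ)/def2-SVP moves the barrier, counted from the minimum at the reactant end of the path, by 1.0 kcal/mol, which counts as about the same, both in electronic energy in the gas phase. For the remaining level, set against B3LYP-D3(BJ)/def2-SVP, ωB97M-V/def2-TZVP//B3LYP-D3(BJ)/def2-SVP moves the barrier, counted from the minimum at the reactant end of the path, by 0.7 kcal/mol, which counts as about the same, both in electronic energy in the gas phase.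

Now the barriers themselves, in the same order: the barrier in electronic energy above the minimum at the reactant end of the path in the gas phase, always with the saddle point and the minima on both sides as optimised at B3LYP-D3(BJ)/def2-SVP, comes to 57.6 kcal/mol at B3LYP-D3(BJ)/def2-SVP, 57.6 kcal/mol at B3LYP/def2-SVP, 58.5 kcal/mol at M06-2X/def2-TZVP and 58.3 kcal/mol at ωB97M-V/def2-TZVP.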